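The structure to be read is this one: `COc1ccc(Cn2cnc3c2C[C@@H](C(=O)O)N([C:1](=O)[C:5]2([c:4]4ccccc4)[CH2:3][CH2:6][CH2:8][CH2:2][CH2:7]2)C3)cc1C`

Energies and coordinates were produced by a neural network potential, OrbMol v2.

Begin at the methoxy end of the drawing. A benzene ring carries methoxy and methyl groups on neighbouring carbons and links through a methylene to an imidazole nitrogen. The imidazole is fused to a second ring, which holds a carboxylic acid on the carbon beside its ring nitrogen. That nitrogen is acylated, and the carbonyl carbon C1 is bonded to the quaternary carbon C5, which also carries the phenyl carbon C4. C5 belongs to the moving part, the ring C5-C7-C2-C8-C6-C3, whose other members are all methylenes.

What happens here is a cyclohexane ring passing out of its chair.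

C1 on C5 is axial and C4 on C5 is equatorial in the starting chair. From the chair the ring moves to a twist-boat.

The forecaster took the unsubstituted ring as its baseline, reasoning that the plain methylenes would behave as they do in the parent. It judged that the groups on C5 would shift the parent's values only modestly, as the axial amide carbon C1 pressed on axial hydrogens across the ring and left the starting chair already strained. It reasoned that leaving the chair would splay those contacts and bring the end point down a little. It also saw that a fully substituted carbon resisted flattening, as eclipsing between the two bulky groups and the ring bonds at C3 and C7 would be costly, and it concluded that the path would flatten a segment away from C5. The barrier therefore stayed, in its view, near the parent value, perhaps a little lower given the strain relieved from the start. In the twist-boat it placed both groups in roughly isoclinal positions, easing the axial contacts while adding new gauche crowding with the amide's bicyclic portion, for a small net stabilisation relative to the parent ring.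

The calculation then followed the ring out of its chair. The potential imitates ωB97M-V/def2-TZVPD. The path was traced from minimum to minimum on this footing. Gas-phase electronic energy is meant, measured from the first minimum. Along it the ring crosses a saddle point 8.0 kcal/mol above the start. A single starting conformer stands behind the barrier. For the barrier the forecast was 10.0 kcal/mol, 2.0 kcal/mol too high. The end lies 4.7 kcal/mol above the start, and the twist-boat faces a barrier of 3.3 kcal/mol for the way back. On the end minus the start the forecaster gave 4.8 kcal/mol, which is 0.1 kcal/mol too high. The ring's puckering amplitude reads 0.60 Å at the saddle point, against 0.57 Å in the chair and 0.77 Å in the twist-boat. A chair with an axial group need not be the lower of the ring's two chairs. This is the first leg of a ring inversion; the way on to the other chair was not computed.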